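`C/[N:4]=[CH:6]/[C:5](C1CCC1)=[C:8](C)[CH3:2]>>C[NH:4]/[CH:6]=[C:5](/C1CCC1)[C:8](C)=[CH2:2]`

`CC(C)C[C:5](/[CH:6]=[N:4]/C)=[C:8](C)[CH3:2]>>CC(C)C/[C:5](=[CH:6]/[NH:4]C)[C:8](C)=[CH2:2]`

One class holds both reactions shown: taken from left to right as drawn, either one is a [1,5] sigmatropic shift of hydrogen from a methyl group, cis to the imine carbon and facing the lone pair of nitrogen, to the nitrogen of a 1-azadiene, giving a dienamine.

The cyclobutyl member and the isobutyl member share one reacting skeleton. On the left-hand side of each stands an imine with a methyl group on N4 and a double bond from N4 to C6. C6 is joined to C5, and C5 is double-bonded to C8. C8 bears two methyl groups, and one of these is C2, which carries H2. On the right-hand side of each stands the dienamine of that member. Its new bond is H2-N4, and H2-C2 is lost. C2-C8 rises to a double bond, and so does C5-C6. C8-C5 drops to a single bond, and so does C6-N4. As drawn, the right-hand side therefore has a methylene end at C2 and a nitrogen carrying hydrogen. The one group that is changed from member to member is a four-membered carbon ring in the cyclobutyl member and a branched chain of four carbons in the isobutyl member. On both sides of both reactions, this group stands directly on C5, an atom whose bonds change.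

Reaction energies are ranked with their signs, the more negative being the lower, and not ranked at 1.0 kcal/mol or less apart; in the solvent model no structure is relaxed again: reactants and products stand as optimised in the gas phase; either member's reaction energy is a difference between the reactant and the product, each at its lowest located minimum: right-hand side less left-hand side; what is compared throughout is the electronic reaction energy at B3LYP-D3(BJ)/def2-SVP.

Taken in the gas phase, the reaction energy is 1.5 kcal/mol in the cyclobutyl member's case and 4.6 kcal/mol in the isobutyl member's: the cyclobutyl member is lower in reaction energy by 3.1 kcal/mol.

The reaction energies in a conductor-like polarizable continuum model of toluene are 1.2 kcal/mol (the cyclobutyl member) and 4.7 kcal/mol (the isobutyl member); the two differ by 3.5 kcal/mol, with the cyclobutyl member the lower.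

Run the isobutyl member's reaction forwards and the cyclobutyl member's backwards, on paper: the energy of that exchange is the isobutyl member's reaction energy less the cyclobutyl member's.

As the medium changes, the cyclobutyl member's reaction energy shifts by -0.3 kcal/mol, the isobutyl member's by +0.1 kcal/mol; that takes the difference from +3.1 kcal/mol to +3.5 kcal/mol: a change of 0.4 kcal/mol.

In this class, where 146 pairs of 120 reactions are counted, one reaction energy shifts by 0.4 kcal/mol and a pair's difference by 0.5 kcal/mol (median sizes); in eight pairs out of ten the difference changes by 0.9 kcal/mol at most; 95 pairs can be ranked in the gas phase, and in the conductor-like model of toluene the ranking is unchanged in 87, reversed in none and lost, as too close, in 8; this pair was itself counted for the class.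

Looking ahead to the next pair of this class, estimate the difference in the conductor-like model of toluene by the one in the gas phase; eight times out of ten the two lie within 0.9 kcal/mol; the lower member stays the lower in 87 of 95 pairs that can be ranked; single reaction energies are shifted no more than differences in this class: 0.4 kcal/mol against 0.5 kcal/mol in the median; agreement between the two settings is counted; the accuracy of the continuum model is a separate matter.

For this pair the rule is off by 0.4 kcal/mol, a miss within the 0.9 kcal/mol that covers eight pairs in ten; and the cyclobutyl member keeps the lower reaction energy from the gas phase to the conductor-like model of toluene.

How often such an estimate holds was counted on some computed cases of the class; for further cases it may hold less often.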